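How does this fluorinated cation close its ring, and how far does its barrier depend on the kind of calculation?

Start with what sits on and next to the reacting atoms in the reaction as drawn: `CC(C)(C)/[C:3]([CH+][CH:8]=[CH2:2])=[CH:5]\F>>CC(C)(C)[C:3]1=C[CH+:8][CH2:2][C@H:5]1F`. The step drawn here, read from left to right, is a 4 pi electrocyclic ring closure of a pentadienyl cation.

Take the open cation from end to end. Five carbons make up its chain: C5, C3, an unlabelled carbon, C8 and C2. C5 is one end and carries fluorine and one hydrogen. C2 is the other end, a methylene end with two hydrogens and no substituent. C3, the neighbour of C5, holds the tert-butyl group, and C8, the neighbour of C2, holds one hydrogen. The unlabelled carbon in the middle carries one hydrogen and, as the reactant is drawn, the formal positive charge. C3 and C5 share one double bond, C8 and C2 the other, so the charged carbon stands between two double bonds. Across the C3-C5 double bond, fluorine stands on the same side as the tert-butyl group and opposite the charged carbon.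

The two chain ends are the atoms that meet. C2-C5 forms, the one new bond of the step, and it ties the chain into a ring. C3-C5 drops to a single bond, and C2-C8 drops to a single bond. The product is a five-membered carbon ring with a new double bond between C3 and the unlabelled carbon, and the formal positive charge now stands on C8. C5 is now a stereocentre as drawn, holding fluorine and hydrogen, and C2 is a ring methylene.

Counted from the reactant at its lowest located minimum: electronic energies, gas phase, geometries from B3LYP-D3(BJ)/def2-SVP throughout. At B3LYP-D3(BJ)/def2-SVP this step's barrier is 4.6 kcal/mol, at B3LYP-D3(BJ)/def2-TZVP 4.7 kcal/mol: a move by +0.1 kcal/mol. For that change the class's median is 0.0 kcal/mol over 188 steps computed alike; eight of ten lie between -0.8 kcal/mol and +0.4 kcal/mol; this step lies inside that span. A small median move, 0.0 kcal/mol: what counts on a next step of this class computed alike is the allowance, 0.8 kcal/mol around the barrier at B3LYP-D3(BJ)/def2-SVP with the median added: it held in eight of ten or more of these steps. On this step itself 4.6 kcal/mol with the median added gives 4.6 kcal/mol, 0.1 kcal/mol from the 4.7 kcal/mol at B3LYP-D3(BJ)/def2-TZVP: within that allowance; taken as it is, the barrier at B3LYP-D3(BJ)/def2-SVP misses that at B3LYP-D3(BJ)/def2-TZVP by 0.1 kcal/mol; this step is itself among the 188 steps counted.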